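Start with what sits on the reacting atoms in `C/[C:9]([N:2]=[N+:5]=[N-:1])=[N:7]\c1ccc(F)cc1`. C9 carries three things: a methyl group, the azide chain through N2, and a double bond to N7. N7 is an imine nitrogen, and its other substituent is a phenyl ring with a fluorine para to the point of attachment. The azide chain runs N2, N5, N1, with N2 attached to C9. As drawn, N5 has the formal plus charge and the terminal N1 has the formal minus charge. Neither the methyl group nor the aryl ring is attached to an azide nitrogen.

Note to self: the atoms that matter make an open chain of five, N7, C9, N2, N5, N1, and both of its ends are nitrogens. N7-N1 forms, and that new bond closes the chain into a ring. It is the one bond drawn as forming, and no bond is drawn as breaking. Nothing leaves, and the product has the same atoms as the starting molecule. Writing the product ring with alternating bonds, C9-N2 rises to a double bond, and N7-C9 and N2-N5 each drop to a single bond.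

The product is `C[c:9]1[n:2][n:5][n:1][n:7]1-c1ccc(F)cc1`, a five-membered ring of four nitrogens and one carbon. The methyl group stays on C9, now a ring carbon between N2 and N7. The aryl ring stays on N7, which is now bonded to C9, N1 and the aryl carbon. The fluorine stays para on that aryl ring, outside the new ring. N1, N2 and N5 carry no substituents, and the product is drawn with no formal charges.

For this reaction's class there is a card, counted over 31 reactions that we computed ourselves; as drawn, each is an azide-tetrazole ring closure, and each has a path that joins its two ends; all of them start from an acetimidoyl azide. The level is ωB97M-V/def2-TZVP//B3LYP-D3(BJ)/def2-SVP in the gas phase, the energies are electronic, and a barrier counts from the minimum at the reactant end of the path. Eight of ten barriers of the card lie between 13.7 kcal/mol and 15.7 kcal/mol; the median is 15.1 kcal/mol. With each member left out in turn, the median of the others misses its barrier by 0.8 kcal/mol on the mean and comes within two kcal/mol for 97% of them. This reaction's own estimate, made without it, is 15.1 kcal/mol. The calculation gives a barrier of 14.8 kcal/mol. Among the card's barriers this one lies inside the span that holds eight of ten. The estimate missed by 0.3 kcal/mol, too high; that is smaller than the card's mean error of 0.8 kcal/mol. At the saddle point, N7-N1: between 2.13 Å and 2.19 Å in eight of ten of the card's reactions, 2.16 Å by the card's estimate, 2.16 Å in the calculation. Judged by how far the bond changes have come, the transition state is early.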